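What the forecaster could see: the structures, the bonds that change, the level and the medium. What it could not see: any number from the calculation. I want to keep those two apart in these notes, with the reasoning set down before any result.

The reaction as drawn is `C[N:2]=[C:6]=[N:1]c1ccoc1.C[C:7](=[O:9])[OH:10]>>C[NH:2]/[C:6](=[N:1]/c1ccoc1)[O:9][C:7](C)=[O:10]`. As drawn, from left to right, this step is an addition of a carboxylic acid to a carbodiimide over a ring of six, giving the O-acylisourea. Partner A is `C[N:2]=[C:6]=[N:1]c1ccoc1`, which bears N1, N2 and C6, and partner B is `C[C:7](=[O:9])[OH:10]`, which bears C7, H10, O9 and O10.

Read the drawing before anything else. C6 sits between the two nitrogens, with a double bond to each. N2 carries a methyl group. The other nitrogen carries a five-membered ring with one oxygen in it. In the acid, C7 bears a methyl group, a double bond to O9 and a single bond to O10, and H10 sits on O10. In the product, C6 carries N2, N1 and O9, and the former H10 sits on N2. Two bonds form, N2-H10 and C6-O9, and O10-H10 breaks. On the acid side C7-O10 rises to a double bond and O9-C7 drops to a single bond. The two oxygens swap their bond types. N2-C6 drops to a single bond.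

The forecaster pictured one cyclic move, with O9 attacking C6 and H10 passing from O10 to N2. It reasoned that the use of two different oxygens should allow a relaxed six-membered arrangement. It thought that the methyl group should make N2 the more basic nitrogen. It thought that the ring on N1 should pull electron density and make C6 more electrophilic. Against that, the forecaster argued that bonding at C6 should mean bending the linear unit. It argued that separated charge should build up at a cost too. From those considerations the forecaster guessed a number for the barrier. The forecaster expected C6-O9 to lie beyond a covalent bond and within bonding range. It expected noticeable carbon-oxygen bonding at the saddle point, with that bond still incomplete. It expected O10-H10 to be appreciably stretched, because proton transfer to N2 should be under way by then. With both coordinates intermediate and neither bond close to finished, the forecaster concluded that the transition state should be central.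

Now the calculation, and the first question is how high the step is. Barriers are counted from the complex of the two partners; unless something else is named they are given in free energy (harmonic, 1 M), in the gas phase, at PBE0-D3(BJ)/def2-SVP//B3LYP-D3(BJ)/def2-SVP. On the geometries optimised at B3LYP-D3(BJ)/def2-SVP, the saddle point's and those of the minima on both sides, the barrier in free energy (harmonic, 1 M) above the complex of the two partners in the gas phase comes to 13.5 kcal/mol at B3LYP-D3(BJ)/def2-SVP, 14.5 kcal/mol at B3LYP/6-31G(d), 15.4 kcal/mol at M06-2X/6-31G(d), 16.4 kcal/mol at ωB97X-D/6-311+G(d,p) and 12.3 kcal/mol at PBE0-D3(BJ)/def2-SVP. The blind forecast of 23.0 kcal/mol for the barrier in free energy (harmonic, 1 M) above the complex of the two partners at PBE0-D3(BJ)/def2-SVP//B3LYP-D3(BJ)/def2-SVP in the gas phase came out 10.7 kcal/mol too high.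

Next question: what does it cost to reshape the two partners for the saddle point? The electronic distortion energy of partner B at B3LYP-D3(BJ)/def2-SVP in the gas phase, 33.8 kcal/mol, is larger than that of partner A, 16.5 kcal/mol. Set against those stands an electronic interaction energy of -48.4 kcal/mol between the two distorted partners at the transition state at B3LYP-D3(BJ)/def2-SVP in the gas phase. Across the whole step comes a -9.2 kcal/mol reaction energy in free energy (harmonic, 1 M) between the minima at the two ends of the path at PBE0-D3(BJ)/def2-SVP//B3LYP-D3(BJ)/def2-SVP in the gas phase.

Then the geometry, beginning with the hydrogen in transit. The acid supplies O10-H10 at 1.00 Å at the reactant end of the path. The optimised structure has O10-H10 at 1.29 Å at the transition state. The forecast of 1.20 Å for O10-H10 came out 0.09 Å too short, which counts as a hit. The receiving nitrogen shows N2-H10 at 1.20 Å and N2-H10 at 1.02 Å at the product end of the path.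

Now the carbon and the oxygen that have to join. The product holds C6-O9 at 1.41 Å. The saddle-point geometry has C6-O9 at 2.08 Å at the transition state. The forecast of 1.80 Å for C6-O9 came out 0.28 Å too short.

The remaining question is the look of the transition state, and that needs a convention. The charges are IAO charges and the bond orders are of Wiberg's kind, in the IAO basis, at B3LYP-D3(BJ)/def2-SVP. The three bonds that form or break show O10-H10 with a bond order of 0.36 at the transition state, N2-H10 with a bond order of 0.51 and C6-O9 with a bond order of 0.24. Around the carboxyl carbon there is C7-O10 with a bond order of 1.42 and O9-C7 with a bond order of 1.46. Around the central carbon of partner A there is N2-C6 with a bond order of 1.53 and C6-N1 with a bond order of 2.00. For the hydrogen, O10-H10 stands at 55% of its change in bond order, and N2-H10 stands at 54% of its change in bond order. Along the path O10-H10 and N2-H10 change together. For the carbon and oxygen, C6-O9 stands at 26% of its change in bond order at the transition state, and at the transition state, N2-H10 is further along than C6-O9. On average the three forming and breaking bonds stand at 45% of their change in bond order at the transition state. On the overall look, the blind forecast that the transition state would be central holds: the saddle point is central.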